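How far along its path does the saddle point of this step lie, and where does that stand among steps of its kind?

Start with the bonds that have to be made and broken, and read them off the labels of the reaction as drawn: `[CH3:3][OH:9].C/[N:4]=[CH:5]/c1ccncc1>>[CH2:3]=[O:9].C[NH:4][CH2:5]c1ccncc1`. As drawn, from left to right, this step is an uncatalysed transfer of two hydrogens from an alcohol to an imine.

Take the left side of the arrow. The alcohol is methanol, `[CH3:3][OH:9]`: C3 carries three hydrogens, one of them named H3, and it carries the oxygen O9, which in turn bears H9. The imine is `C/[N:4]=[CH:5]/c1ccncc1`. Its nitrogen N4 is double-bonded to the carbon C5 and bears a methyl group. C5 bears one hydrogen of its own and a pyridine ring. That ring has six atoms, one of them nitrogen, and it is joined to C5 through the ring carbon opposite that nitrogen.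

Now the right side. One product is formaldehyde, `[CH2:3]=[O:9]`, in which C3 keeps two hydrogens and is double-bonded to O9. The other is a secondary amine, `C[NH:4][CH2:5]c1ccncc1`: N4 bears its methyl group, C5 and the former H9, and C5 has become a methylene group between N4 and the pyridine ring.

Follow each hydrogen across. H3 starts on the carbon C3 and ends on the carbon C5: H3-C3 breaks and H3-C5 forms. H9 starts on the oxygen O9 and ends on the nitrogen N4: O9-H9 breaks and H9-N4 forms. So two bonds form and two break. H3 and H9 are the two atoms that pass from one molecule to the other.

The two remaining changes lie between atoms that are bonded on both sides of the arrow. C3-O9 rises to a double bond, and C5-N4 drops to a single bond. The methyl group on N4, the pyridine ring on C5 and the two other hydrogens on C3 stay where they are drawn. Those six changes are what the path from the saddle point down to both ends carries through.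

Energies are electronic, at B3LYP-D3(BJ)/def2-SVP in the gas phase, counted from the complex of the two partners; how far a bond has come means the share made of its change in Wiberg bond order between the path's two ends. 34.4 kcal/mol up to the saddle point, +6.9 kcal/mol from end to end of the path. The saddle point in numbers: H3-C5 1.53 Å (bond order 0.33), H9-N4 1.10 Å (bond order 0.66), H3-C3 1.29 Å (bond order 0.58) and O9-H9 1.45 Å (bond order 0.23). 55%: so far, on the mean, the four forming and breaking bonds have come at the saddle point; over 92 steps of the class, computed alike, the median is 51%, and the middle eight tenths run from 49% to 56%: this step lies at the upper edge of that span, within a point of its end. Up to a reaction energy of +4.0 kcal/mol, their median, these steps make up the half with the lower reaction energies, with saddle points at a median of 50%; the other half at 54%: in this class the bonds have come less far at the saddle points of the steps with the lower reaction energies; this step is of the half with the higher reaction energies. Its class beside two others computed alike, in the order of their median reaction energies; each gives that median and the median of how far the bonds have come at the saddle points: a retro-Diels-Alder loss of dinitrogen from the bicyclic adduct of an azine and an alkene, 214 steps: -35.3 kcal/mol, 39%; a concerted [3,3] rearrangement of an O-allylic thiono compound to the S-allylic thiolo compound, 61 steps: -10.7 kcal/mol, 43%; this step's class, 92 steps: +4.0 kcal/mol, 51%. Eight of ten or more of the steps of this step's class keep within 5 points of its median; allow for as much on a next step of the class; less far the lower that next step's reaction energy.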